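`COC(=O)[C:3]1=[CH:7][CH:1]=[CH:5][C@H:9]1[SiH3:2]>>COC(=O)[C@:3]1([SiH3:2])[CH:7]=[CH:1][CH:5]=[CH:9]1`

`CO[C:3]1=[CH:7][CH:1]=[CH:5][C@@H:9]1[SiH3:2]>>CO[C@@:3]1([SiH3:2])[CH:7]=[CH:1][CH:5]=[CH:9]1`

Each of the two reactions drawn here, read from left to right, is a [1,5]-sigmatropic shift of a silyl group around a cyclopentadiene ring.

What stays the same in the methoxycarbonyl member and the methoxy member is the ring and the silyl group on it. Each reactant is a five-membered carbocycle with two ring double bonds and one saturated ring carbon. That saturated carbon, C9, carries the silyl group and one hydrogen. The reacting atoms bear the same labels in both reactions. Si2-C3 forms and Si2-C9 breaks, so silicon passes from C9 to its ring neighbour C3. In the same step, C3-C7 drops to a single bond, C1-C5 drops to a single bond, C9-C5 rises to a double bond and C7-C1 rises to a double bond. The one group that differs sits on C3: a methoxycarbonyl group, bound through its carbonyl carbon, in the methoxycarbonyl member, and a methoxy group, bound through its oxygen, in the methoxy member. C3 is thus itself an atom that gains a bond, the one to silicon. Each product is again a cyclopentadiene, now with C3 as its saturated ring carbon, holding both the silyl group and the varied group, while C9 keeps its hydrogen and belongs to a double bond.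

The two barriers have the same kind of zero: the reactant at its lowest located minimum; two barriers that lie 1.0 kcal/mol or less apart count as too close to call; the numbers compared are electronic energies in the gas phase; both levels use one set of geometries, optimised at B3LYP-D3(BJ)/def2-SVP.

The methoxycarbonyl member's barrier stands at 16.7 kcal/mol and the methoxy member's at 21.9 kcal/mol at B3LYP/def2-SVP; the gap is 5.2 kcal/mol, and the lower barrier is the methoxycarbonyl member's.

At B3LYP-D3(BJ)/def2-SVP, the methoxycarbonyl member has a barrier of 16.0 kcal/mol and the methoxy member one of 20.9 kcal/mol: the methoxycarbonyl member has the lower barrier, by 4.9 kcal/mol.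

Set against B3LYP/def2-SVP, B3LYP-D3(BJ)/def2-SVP moves the methoxycarbonyl member's barrier by -0.7 kcal/mol and the methoxy member's by -1.0 kcal/mol; with its sign, as the methoxy member's barrier less the methoxycarbonyl member's, the gap reads +5.2 kcal/mol and then +4.9 kcal/mol: a move of 0.3 kcal/mol.

Over 132 counted pairs, made of 107 reactions of this class, a single barrier moves by a median of 0.8 kcal/mol, the gap of a pair by a median of 0.4 kcal/mol, signs left aside; eight of ten gaps stay within 0.6 kcal/mol; the order that is called at B3LYP/def2-SVP, in 102 pairs, stands at B3LYP-D3(BJ)/def2-SVP in 94, is turned round in none and is too close to call in 8; this pair is one of those counted.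

Should a further pair of this class come up, what the gap is at B3LYP/def2-SVP serves as the estimate at B3LYP-D3(BJ)/def2-SVP, and eight of ten stay within 0.6 kcal/mol of that; a barrier by itself moves by 0.8 kcal/mol in the median, at least twice as far as a gap (0.4 kcal/mol); none of these numbers says how accurate either level is.

This pair's own move of the gap, 0.3 kcal/mol, lies within the 0.6 kcal/mol that covers eight cases of ten; the methoxycarbonyl member has the lower barrier at B3LYP/def2-SVP and at B3LYP-D3(BJ)/def2-SVP alike: the order holds.

How often such an estimate holds was counted on some computed cases of the class; for further cases it may hold less often.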